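`CC(C)(C)[C@@H:9]1[CH:8]=[C:6](C)[O:4]1`

How long is O4-C9 at the top of the path from this ring to the open chain? The step as drawn is `CC(C)(C)[C@@H:9]1[CH:8]=[C:6](C)[O:4]1>>CC(C)(C)/[CH:9]=[CH:8]/[C:6](C)=[O:4]`.

The step drawn here, read from left to right, is a four-electron ring opening of a 2H-oxete.

Start with the left side. The reactant is a four-membered ring of one oxygen and three carbons. O4 joins C6 and C9. C6 carries a methyl group and is double-bonded to C8, which carries one hydrogen. C9 carries one hydrogen and a tert-butyl group, so that group stands on one end of the bond that has to go. On the right side the ring is gone, and a ketone at C6 is joined through C8 to a new alkene.

Reading across the arrow, O4-C9 breaks. O4-C6 rises to a double bond, C8-C9 rises to a double bond, and C6-C8 drops to a single bond. All four bonds of the ring change. Does this happen in one run, or is there a stopping point between the two ends?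

The path runs in one stage. The top of that path has a single imaginary frequency of 590i cm-1. Following the ring oxygen along it, the optimised structures have O4-C9 measuring 1.48 Å at the reactant end of the path and O4-C9 measuring 2.01 Å at the transition state.

How far has each bond come by then? To put a figure on that, by bond order is meant the Wiberg bond order in the IAO basis, by charge the IAO charge, at B3LYP-D3(BJ)/def2-SVP. The breaking bond shows an O4-C9 bond order of 0.49 at the transition state, and O4-C9 has covered 49% of the way to its product bond order. The other three ring bonds stand at an O4-C6 bond order of 1.36, a C8-C9 bond order of 1.26 and a C6-C8 bond order of 1.46. Where does that leave the saddle point between the two ends? In the calculation, the saddle point is central.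

Does charge build up on the two ends of the breaking bond? O4 carries -0.40 e on O4 at the reactant end of the path and -0.46 e on O4 at the transition state. C9 carries 0.12 e on C9 at the reactant end of the path and 0.11 e on C9 at the transition state.

Now the cost, which any chemist planning to handle this ring wants to see. Here barriers are counted from the reactant at its lowest located minimum; unless something else is named they are given in electronic energy, in the gas phase, at ωB97M-V/def2-TZVP//B3LYP-D3(BJ)/def2-SVP. The climb to the saddle point comes out as a 26.9 kcal/mol barrier in electronic energy above the reactant at its lowest located minimum at ωB97M-V/def2-TZVP//B3LYP-D3(BJ)/def2-SVP in the gas phase. The step ends with a reaction energy of -22.7 kcal/mol in electronic energy between the separate, relaxed molecules of the two sides at ωB97M-V/def2-TZVP//B3LYP-D3(BJ)/def2-SVP in the gas phase.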